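The question is how the step `N#CC[N:9]=[N+:2]=[N-:8].C[C:1](Oc1ccccc1)=[CH2:6]>>C[C@@:1]1(Oc2ccccc2)[N:8]=[N:2][N:9](CC#N)[CH2:6]1` runs from the reactant end of its path to the product end, where its transition state lies and how high its barrier stands.

The step drawn here, read from left to right, is a 1,3-dipolar cycloaddition of an azide to an alkene.

At the reactant end there are two separate molecules. The azide `N#CC[N:9]=[N+:2]=[N-:8]` is a chain of three nitrogen atoms. N9 carries the cyanomethyl group and is bonded to N2, N2 bears the formal positive charge, and the terminal atom N8 bears the formal negative charge. The alkene `C[C:1](Oc1ccccc1)=[CH2:6]` has its double bond between C1 and C6. C6 is a methylene end, while C1 carries a methyl group and a phenoxy group. At this end of the path N9 and C6 are unbonded, and so are N8 and C1.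

The labels in the drawn product `C[C@@:1]1(Oc2ccccc2)[N:8]=[N:2][N:9](CC#N)[CH2:6]1` show what the step has to do. Two bonds form, N9-C6 and N8-C1, so a ring of five atoms closes through C1, N8, N2, N9 and C6. In the drawing, N9-N2 drops to a single bond, and C6-C1 drops to a single bond. N2 takes on no new partner. C1 is then bonded to N8, C6, the phenoxy oxygen and the methyl carbon, and N9 is bonded to N2, C6 and the cyanomethyl group.

Two conventions apply to the numbers that come next. The bond orders are of Wiberg's kind, in the IAO basis. Unless something else is named, an energy here is an electronic energy at B3LYP-D3(BJ)/def2-SVP in the gas phase and a barrier is counted from the complex of the two partners.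

Where along the path does the transition state lie? The transition state is reached at 42% of the stretch of the path in which the bonds change. The atoms to look at there are N9 with C6 and N8 with C1, and at 42% of the stretch of the path in which the bonds change, the electronic energy at B3LYP-D3(BJ)/def2-SVP in the gas phase is 21.3 kcal/mol above the complex of the two partners, with N9-C6 at 2.13 Å (bond order 0.35), N8-C1 at 2.16 Å (0.33).

How high is the barrier? The step has a barrier that comes to 21.3 kcal/mol above the complex of the two partners, in electronic energy at B3LYP-D3(BJ)/def2-SVP in the gas phase. Beside it stands a barrier that comes to 27.5 kcal/mol above the complex of the two partners, in electronic energy at ωB97M-V/def2-TZVP//B3LYP-D3(BJ)/def2-SVP in the gas phase.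

How early or late is this transition state? Early or late is judged here by the bond orders: on average the two forming bonds have come 35% of their way at the transition state (early under 40%, late over 60%), which makes it early; the place on the way, in per cent of the stretch, is a second measure. Along the path the bonds change in one stage.

The same atoms, N9 with C6 and N8 with C1, are the ones to read again towards the close of the stretch, and at 98% of the stretch of the path in which the bonds change, the electronic energy at B3LYP-D3(BJ)/def2-SVP in the gas phase is 12.6 kcal/mol below the complex of the two partners, with N9-C6 at 1.55 Å (bond order 0.93), N8-C1 at 1.60 Å (0.88).

The point at 98% of that stretch is not the path's end: its energy stands 11.4 kcal/mol above the minimum at the product end of the path. Overall the step shows a -24.0 kcal/mol reaction energy between the minima at the two ends of the path, in electronic energy at B3LYP-D3(BJ)/def2-SVP in the gas phase.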